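A sceptic starts with the drawing and trusts nothing else yet: `C=[C:6]([CH:3]=O)/[C:2](O)=[CH:8]\C>>C=[C:6]=[C:2](O)[CH:8](C)[CH:3]=O`. On the left, C6 carries a methylene end and a formyl group, whose carbon is C3. Next to C6 stands C2, which bears a hydroxyl group and a double bond to C8, and C8 bears a methyl group. On the right, the formyl group sits on C8, and C6 has double bonds on both sides. What must change to get from one drawing to the other? C3-C8 forms. C6-C3 breaks. C2-C6 rises to a double bond, and C2-C8 drops to a single bond. The hydroxyl group stays on C2 and the methyl group stays on C8. The formyl group, then, passes from C6 across C2 to C8. At the saddle point the reacting atoms, C3, C6, C2 and C8, form a ring of four atoms.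

Three things remain open. How high does that saddle point lie? How do the two ends of the path stand against each other? And how much of each answer belongs to the molecule, and how much to the level at which it was obtained? The saddle point and the minima on both sides were optimised at B3LYP-D3(BJ)/def2-SVP, and every other level named below is a single point on those geometries. Unless something else is named, an energy here is an electronic energy at B3LYP-D3(BJ)/def2-SVP in the gas phase, and a barrier is counted from the minimum at the reactant end of the path.

How high, then? The calculation gives a barrier of 61.8 kcal/mol in electronic energy above the minimum at the reactant end of the path at B3LYP-D3(BJ)/def2-SVP in the gas phase. The ends of the path come next, and for them there is a reaction energy in electronic energy between the minima at the two ends of the path at B3LYP-D3(BJ)/def2-SVP in the gas phase that comes to 14.6 kcal/mol.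

A sceptic does not stop at one level, so what do the others say? Take B3LYP/def2-SVP next, which has the basis set of the optimisation. On those geometries it brings a barrier of 61.5 kcal/mol in electronic energy above the minimum at the reactant end of the path at B3LYP/def2-SVP//B3LYP-D3(BJ)/def2-SVP in the gas phase. How large is the shift? Set against B3LYP-D3(BJ)/def2-SVP, B3LYP/def2-SVP//B3LYP-D3(BJ)/def2-SVP moves the barrier, counted from the minimum at the reactant end of the path, by 0.3 kcal/mol, which counts as about the same, both in electronic energy in the gas phase. For the ends of the path it brings a reaction energy in electronic energy between the minima at the two ends of the path at B3LYP/def2-SVP//B3LYP-D3(BJ)/def2-SVP in the gas phase that comes to 13.9 kcal/mol.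

Two levels remain, and each changes functional and basis set at once. What does the first of them report? On the same geometries it yields a barrier of 63.5 kcal/mol in electronic energy above the minimum at the reactant end of the path at M06-2X/def2-TZVP//B3LYP-D3(BJ)/def2-SVP in the gas phase. The shift has to be stated as well. Set against B3LYP-D3(BJ)/def2-SVP, M06-2X/def2-TZVP//B3LYP-D3(BJ)/def2-SVP raises the barrier, counted from the minimum at the reactant end of the path, by 1.8 kcal/mol, both in electronic energy in the gas phase. The ends of the path then stand at a reaction energy in electronic energy between the minima at the two ends of the path at M06-2X/def2-TZVP//B3LYP-D3(BJ)/def2-SVP in the gas phase that comes to 13.2 kcal/mol.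

And the last level? On those geometries it yields a barrier of 63.1 kcal/mol in electronic energy above the minimum at the reactant end of the path at ωB97M-V/def2-TZVP//B3LYP-D3(BJ)/def2-SVP in the gas phase. Again the shift is needed. Set against B3LYP-D3(BJ)/def2-SVP, ωB97M-V/def2-TZVP//B3LYP-D3(BJ)/def2-SVP raises the barrier, counted from the minimum at the reactant end of the path, by 1.4 kcal/mol, both in electronic energy in the gas phase. One question is left, the ends of the path once more, and the answer is a reaction energy in electronic energy between the minima at the two ends of the path at ωB97M-V/def2-TZVP//B3LYP-D3(BJ)/def2-SVP in the gas phase that comes to 13.1 kcal/mol.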